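`N/[N:7]=[C:3](\N)[O:4][CH2:9]O`

Four atoms make up the ring at the saddle point, N7, C3, O4 and C9, and each bond that changes in this step runs between two of them: `N/[N:7]=[C:3](\N)[O:4][CH2:9]O>>N[N:7]([C:3](N)=[O:4])[CH2:9]O`. A carbon-nitrogen bond forms, a carbon-oxygen bond breaks, a carbon-oxygen single bond becomes a double bond and a carbon-nitrogen double bond becomes a single bond: this step and the other members of its class, steps that start from one molecule, taken from two public data sets and computed anew, share this pattern of bonds. The class takes in which changing bonds share an atom and leaves out all else in a structure; in size the members go up to 9 non-hydrogen atoms.

Notes on the drawing. The reactant is an open-chain isourea, neutral, with no formal charge on any atom and no ring as drawn. C3 is the isourea carbon: it carries an amino group, a double bond to N7 and a single bond to O4. N7 has no hydrogen of its own; besides C3, its one other neighbour is the nitrogen of an amino group, through a nitrogen-nitrogen single bond. O4 has two single bonds and links C3 to C9. C9 is a methylene carbon with two oxygens on it, O4 and the oxygen of a hydroxyl group.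

One molecule in, one isomer out. C9-O4 breaks and C9-N7 forms. C3-O4 rises to a double bond and C3-N7 drops to a single bond. The product is a semicarbazide: C3 is now a urea carbonyl carbon with O4 as its carbonyl oxygen, O4 is bonded to C3 alone, N7 now bears three single bonds, and C9 now stands between N7 and the hydroxyl oxygen.

The two barriers are taken from the minimum at the reactant end of the path; one level serves throughout, B3LYP-D3(BJ)/def2-SVP, for geometries and harmonic frequencies too; free energies are for an ideal gas at 1 atm, 298.15 K; in this class one molecule passes through the saddle point. To the electronic barrier are added the changes in zero-point energy and thermal enthalpy and the entropy term, which is minus the temperature times the change in entropy. This step's barrier goes from 40.0 kcal/mol in electronic energy to 38.4 kcal/mol in free energy: by -1.6 kcal/mol. 46 steps of the class are counted: their median correction is -1.9 kcal/mol, and four of five run from -3.6 kcal/mol to -0.4 kcal/mol; this step's correction lies inside that range. With 1.9 kcal/mol taken off, the electronic barrier met the barrier in free energy within 1.7 kcal/mol in at least four of five counted steps; the same serves for a further step of the class. 40.0 kcal/mol less 1.9 kcal/mol leaves 38.1 kcal/mol; computed: 38.4 kcal/mol; the gap, 0.3 kcal/mol, lies inside the margin.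

How often such an estimate holds was counted on some computed cases of the class; for further cases it may hold less often.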